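`[CH:7]#[N+:5][O-:3].C[C:9]1=[CH:4]CCC1=O>>C[C@@:9]12C(=O)CC[C@@H:4]1[CH:7]=[N:5][O:3]2`

`[CH:7]#[N+:5][O-:3].CO[C:9]1=[CH:4]CCC1=O>>CO[C@@:9]12C(=O)CC[C@@H:4]1[CH:7]=[N:5][O:3]2`

The pair shown is made of two reactions of a single class: from left to right as drawn, a 1,3-dipolar cycloaddition of a nitrile oxide to an alkene each time.

The methyl member and the methoxy member start from the same nitrile oxide, in which C7 carries one hydrogen and is triply bonded to N5, with a positive charge on N5 and a negative one on O3. Its partner in each is a five-membered ring ketone with a C4-C9 double bond; C9 is the ring carbon joined to the carbonyl carbon, and C4 carries one hydrogen. On the right-hand side of each reaction stands a single product with two fused five-membered rings: the original carbon ring and a new ring of C9, O3, N5, C7 and C4, the two sharing C4-C9. Two bonds are new there, C7-C4 and O3-C9. C4-C9 drops to a single bond, C7-N5 is a double bond in place of the triple one, and the two formal charges are gone. The one group that differs is the substituent on C9: a methyl group in the methyl member, and a methoxy group, joined through its oxygen, in the methoxy member. On the left-hand side it sits on C9 as an alkene carbon, and on the right-hand side on C9 bearing O3. In each reaction it stands directly on an atom whose bonds change.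

At neither level is a structure relaxed again: reactants and products stand as optimised at B3LYP-D3(BJ)/def2-SVP; either member's reaction energy is a difference between the separate, relaxed molecules of the two sides: right-hand side less left-hand side; lower means more negative or less positive, and a lower member is named only where the two differ by more than 1.0 kcal/mol; the reaction energies compared are electronic ones, for the gas phase.

The methyl member's reaction energy at B3LYP/def2-SVP amounts to -30.0 kcal/mol, the methoxy member's to -33.0 kcal/mol; the two differ by 3.0 kcal/mol, with the methoxy member the lower.

At B3LYP-D3(BJ)/def2-SVP the methyl member shows a reaction energy of -36.2 kcal/mol, the methoxy member one of -39.1 kcal/mol: a difference of 2.9 kcal/mol, and the methoxy member lies lower.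

Run the methoxy member's reaction forwards and the methyl member's backwards, on paper: the energy of that exchange is the methoxy member's reaction energy less the methyl member's.

From B3LYP/def2-SVP to B3LYP-D3(BJ)/def2-SVP, -6.2 kcal/mol is the shift of the methyl member's reaction energy and -6.1 kcal/mol that of the methoxy member's: the difference goes from -3.0 kcal/mol to -2.9 kcal/mol, a change of 0.1 kcal/mol.

For 865 pairs from 961 reactions of the class, signs aside, the median is 7.4 kcal/mol for a reaction energy's shift and 0.6 kcal/mol for a difference's change, and 1.3 kcal/mol bounds the change in eight pairs out of ten; a lower member is named at B3LYP/def2-SVP in 597 pairs; at B3LYP-D3(BJ)/def2-SVP that member stays lower in 528, gives way in 8, and the call is too close in 61; this pair was itself counted.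

On a further pair from this class, carry the difference at B3LYP/def2-SVP over unchanged; eight times out of ten the difference at B3LYP-D3(BJ)/def2-SVP lies within 1.3 kcal/mol of that; in 528 of the 597 ranked pairs the lower member stays the same; single reaction energies are shifted at least twice as much, 7.4 kcal/mol against 0.6 kcal/mol in the median; what is measured is the change of level, not the error of either level.

The rule, applied to this pair, misses by 0.1 kcal/mol, within the 1.3 kcal/mol allowed; the methoxy member stays the lower member, at B3LYP/def2-SVP and at B3LYP-D3(BJ)/def2-SVP.

How often such an estimate holds was counted on some computed cases of the class; for further cases it may hold less often.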